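What can I read off this step from its structures, and how far apart do its barriers lie between two kinds of calculation?

Read the groups off the reaction as drawn, `CO[C:4]1=[C:7](C(C)(C)C)[CH2:1][O:8][C:5](=O)[CH2:3]1>>CO[C:4]([C:7](C(C)(C)C)=[CH2:1])=[CH2:3].O=[C:5]=[O:8]`: a methoxy group sits on C4 and a tert-butyl group on C7, and these two carbons share the double bond of the ring.

As drawn, from left to right, this step is a retro-hetero-Diels-Alder loss of carbon dioxide from a 3,6-dihydro-2-pyranone to a diene.

Now take the reactant patiently, around its ring. The ring has six atoms: C4, C7, C1, O8, C5 and C3. Neither C4 nor C7 carries a hydrogen. C1 and C3 are both methylene carbons: C1 stands between C7 and the ring oxygen O8, and C3 stands between C4 and C5. C5 is a carbonyl carbon, doubly bonded to an oxygen outside the ring and singly bonded to O8, so the ring contains an ester group. The methoxy group on C4 is therefore next to the methylene C3, and the tert-butyl group on C7 is next to the methylene C1.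

Two ring bonds break, C3-C5 and C1-O8, and they lie on either side of the O8-C5 bond in the ring. Cutting both leaves two fragments: a chain of four carbons, C1, C7, C4 and C3, and C5 with its two oxygens. In the chain, C3-C4 rises to a double bond, C7-C1 rises to a double bond, and C4-C7 drops to a single bond. C1 and C3 are now methylene ends of the open diene. In the other fragment, O8-C5 rises to a double bond, and C5 departs as carbon dioxide.

Electronic energies in the gas phase, barriers from the reactant at its lowest located minimum; both levels on geometries from B3LYP-D3(BJ)/def2-SVP.

This step's barrier reads 29.5 kcal/mol at B3LYP/def2-SVP and 28.2 kcal/mol at B3LYP-D3(BJ)/def2-SVP, a move by -1.3 kcal/mol.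

Of its class 476 steps are computed alike: for them that move has a median of -1.0 kcal/mol, and eight of ten lie between -1.7 kcal/mol and -0.1 kcal/mol: this step lies inside that span.

A next step of this class computed alike: its barrier at B3LYP/def2-SVP plus the class's median, give or take 0.9 kcal/mol, is what to expect at B3LYP-D3(BJ)/def2-SVP: it held in eight of ten or more of these steps.

For this step the sum is 28.5 kcal/mol and the barrier at B3LYP-D3(BJ)/def2-SVP 28.2 kcal/mol: 0.3 kcal/mol apart, within the allowance.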